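I start with the two structures, `Fc1ccc([C:2]#[N+:4][O-:9])cc1` and `C/[CH:7]=[CH:8]/C`. C2 carries the fluorophenyl ring and is triply bonded to N4. N4 bears the formal positive charge, O9 the negative one. In the alkene, C7 and C8 each carry one methyl group and one hydrogen, and the two methyl groups are drawn trans.

Now the product, `C[C@@H:7]1[C:2](c2ccc(F)cc2)=[N:4][O:9][C@H:8]1C`. C2 is joined to C7. O9 is joined to C8. So two new bonds, C2-C7 forms and O9-C8 forms, and a ring of five atoms closes. C7-C8 drops to a single bond. C2-N4 is drawn double in the product where it was triple.

That settles what happens. It leaves open how high the saddle point lies. And above what? Two molecules come in, so I have a choice of zero. Which starting point do I count from? How does the answer move when the method changes on the same geometries? How does it move in a solvent model?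

I fix a convention before any energy: what follows is electronic energy at ωB97M-V/def2-TZVP on geometries from B3LYP-D3(BJ)/def2-SVP in the gas phase wherever nothing else is named, with each barrier counted from the separated molecules.

With that fixed, the cycloaddition has a barrier of 14.7 kcal/mol in electronic energy above the separated molecules at ωB97M-V/def2-TZVP//B3LYP-D3(BJ)/def2-SVP in the gas phase.

Next, the other zero. The two partners can form a complex ahead of the saddle point. From there the same saddle point shows a barrier of 19.2 kcal/mol in electronic energy above the complex of the two partners at ωB97M-V/def2-TZVP//B3LYP-D3(BJ)/def2-SVP in the gas phase.

How far apart are the two zeros at the level of the geometries? Here counted from the complex of the two partners the barrier in electronic energy at B3LYP-D3(BJ)/def2-SVP in the gas phase is 6.1 kcal/mol higher than counted from the separated molecules.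
The depth of the complex is no sharp number here: in a double-zeta basis close partners borrow each other's basis functions, and that lowers both the complex and the transition state by a few kcal/mol against the separated molecules.

Now the method. I keep every geometry and change only the energy evaluation. Side by side, the barrier in electronic energy above the separated molecules in the gas phase, always with the saddle point and the minima on both sides as optimised at B3LYP-D3(BJ)/def2-SVP, comes to 9.9 kcal/mol at B3LYP-D3(BJ)/def2-SVP, 12.5 kcal/mol at B3LYP-D3(BJ)/def2-TZVP, 17.7 kcal/mol at M06-2X/def2-TZVP, 14.6 kcal/mol at ωB97X-D/6-311+G(d,p) and 14.7 kcal/mol at ωB97M-V/def2-TZVP.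

I want the shifts against the geometry's own level. For the basis alone, going from B3LYP-D3(BJ)/def2-SVP to B3LYP-D3(BJ)/def2-TZVP//B3LYP-D3(BJ)/def2-SVP, in electronic energy in the gas phase, raises the barrier, counted from the separated molecules, by 2.6 kcal/mol. With another functional, going from B3LYP-D3(BJ)/def2-SVP to M06-2X/def2-TZVP//B3LYP-D3(BJ)/def2-SVP, in electronic energy in the gas phase, raises the barrier, counted from the separated molecules, by 7.8 kcal/mol. For the third, going from B3LYP-D3(BJ)/def2-SVP to ωB97X-D/6-311+G(d,p)//B3LYP-D3(BJ)/def2-SVP, in electronic energy in the gas phase, raises the barrier, counted from the separated molecules, by 4.7 kcal/mol.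

Last, the medium. For acetonitrile, going from the gas phase to a conductor-like polarizable continuum model of acetonitrile at B3LYP-D3(BJ)/def2-SVP, in electronic energy, raises the barrier, counted from the separated molecules, by 1.3 kcal/mol. In the second model of that solvent, going from the gas phase to the SMD (solvation model based on density) continuum model of acetonitrile at B3LYP-D3(BJ)/def2-SVP, in electronic energy, raises the barrier, counted from the separated molecules, by 1.6 kcal/mol. For toluene, going from the gas phase to a conductor-like polarizable continuum model of toluene at B3LYP-D3(BJ)/def2-SVP, in electronic energy, moves the barrier, counted from the separated molecules, by 0.7 kcal/mol, which counts as about the same. And finally, going from the gas phase to the SMD (solvation model based on density) continuum model of toluene at B3LYP-D3(BJ)/def2-SVP, in electronic energy, raises the barrier, counted from the separated molecules, by 1.8 kcal/mol.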